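What does a reader see on first looking at `[H]/N=[C:6](/C)[CH2:9]/[C:4](C)=[N:7]/O` and `[H]/N=[C:6](/C)[N:7](O)[C:4](C)=[CH2:9]`? The forecaster thought of a shift of the imidoyl carbon C6 from one end of a three-atom chain to the other. As drawn, C6 carries an imine nitrogen and a methyl group. It is bonded to the methylene carbon C9 in the reactant and to the oxime nitrogen N7 in the product. C9-C6 breaks and C6-N7 forms. The reacting atoms C6, C9, C4 and N7 make a ring of four atoms at the transition state.

How hard should such a shift be? The forecaster judged four-centre shifts to be difficult by their nature. It reasoned that the imine on C6 could steady the bridging arrangement somewhat, and that the lone pair on N7 could act as the nucleophile for the new bond. The forecaster pictured an internal addition at C6 with loss of the methylene carbon, and it thought this closer to the case than a pure migration. It still expected poor overlap in so small a ring, and it judged C9 to be a poor leaving group. From these points the forecaster concluded that the barrier should be large.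

Where along the path should the saddle point lie? The forecaster assumed that the exchange of the oxime for an enamine-type double bond on a hydroxylated nitrogen would cost or return little energy. A transition state in the middle of the path was therefore expected, with both partial bonds stretched to a like degree. The forecaster reasoned that a carbon-nitrogen bond should be shorter than a carbon-carbon bond at the same degree of formation, so that C6-N7 should come out the shorter of the two.

What has to be known before anything else is the geometry of the saddle point itself. The bond that is given up starts as C9-C6 at 1.52 Å at the reactant end of the path. The optimised saddle point has C9-C6 at 2.10 Å at the transition state. On this distance, the forecast of 2.05 Å for C9-C6 was 0.05 Å too short, which counts as a hit. And the new bond? In the same structure the calculation finds C6-N7 at 1.75 Å, on its way to C6-N7 at 1.41 Å at the product end of the path. The blind forecast of 1.85 Å for C6-N7 at the transition state was 0.10 Å too long, which counts as a hit.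

Is this structure a true saddle point for the shift? It has a single imaginary frequency of 649i cm-1, and of the stretching of the two forming and breaking bonds in the imaginary mode, C9-C6 makes up 68%.

Lengths alone do not say how far each bond has come, and a measure of bonding is needed. For what comes next, the charges are IAO charges and the bond orders are of Wiberg's kind, in the IAO basis, at B3LYP-D3(BJ)/def2-SVP. By that measure the saddle point shows C6-N7 with a bond order of 0.57 at the transition state and C9-C6 with a bond order of 0.45. Set against the two ends of the path, C6-N7 has covered 53% of the way to its product bond order, and C9-C6 has covered 55% of the way to its product bond order. Do the two flanking bonds of the ring take part as well? The computed bond orders give C9-C4 with a bond order of 1.23 and C4-N7 with a bond order of 1.55. Over the two bonds that are made and given up, the two forming and breaking bonds have made 54% of their change in bond order on average. Concerning the place of the saddle point on the path, the blind forecast that the transition state would be central holds: the transition state is central.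

How does the charge sit on the carbon that is left? The calculation assigns a charge of -0.28 e on C9 at the reactant end of the path and a charge of -0.43 e on C9 at the transition state.

What remains is the height of the climb, and for that a convention has to be fixed: energies are given in electronic energy at ωB97M-V/def2-TZVP//B3LYP-D3(BJ)/def2-SVP in the gas phase, unless something else is named, and a barrier is counted from the minimum at the reactant end of the path. Between its two ends the step has a reaction energy of 13.8 kcal/mol in electronic energy between the minima at the two ends of the path at ωB97M-V/def2-TZVP//B3LYP-D3(BJ)/def2-SVP in the gas phase. At this level the step is further uphill than the forecaster had assumed. Does the choice of functional matter for the barrier? One check is a barrier of 72.3 kcal/mol in electronic energy above the minimum at the reactant end of the path at M06-2X/def2-TZVP//B3LYP-D3(BJ)/def2-SVP in the gas phase. The reference value is a barrier of 72.2 kcal/mol in electronic energy above the minimum at the reactant end of the path at ωB97M-V/def2-TZVP//B3LYP-D3(BJ)/def2-SVP in the gas phase. Against that number, the blind forecast of 48.0 kcal/mol for the barrier in electronic energy above the minimum at the reactant end of the path at ωB97M-V/def2-TZVP//B3LYP-D3(BJ)/def2-SVP in the gas phase was 24.2 kcal/mol too low.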